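Start with what the drawing gives you: `CS/[CH:1]=[CH:2]/[CH:6]=[CH2:8].CC(=O)OC[CH:4]=[O:5]>>CS[C@H:1]1[CH:2]=[CH:6][CH2:8][C@@H:4](COC(C)=O)[O:5]1`. The diene `CS/[CH:1]=[CH:2]/[CH:6]=[CH2:8]` carries a methylthio group on C1 and ends in a methylene group at C8. The aldehyde `CC(=O)OC[CH:4]=[O:5]` carries an acetoxymethyl group on C4. Put a 2-chlorophenyl group on C4 and you have the second member, the aldehyde `Clc1ccccc1[CH:4]=[O:5]` with the same diene.

Where does the change sit? On C4, an atom that gains a bond. Two bonds form, C8-C4 and C1-O5, and O5 stands next to the changed position. The product is a six-membered ring. In it, C4-O5 drops to a single bond, C8-C6 and C2-C1 drop to single bonds, and C6-C2 rises to a double bond.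

You now have three questions. What does the swap do to the barrier? How does each new bond stand at the transition state? And where does the step end?

Take the barrier. One convention comes before any energy: unless something else is named, an energy here is an electronic energy at ωB97M-V/def2-TZVP on geometries from B3LYP-D3(BJ)/def2-SVP in the gas phase and a barrier is counted from the separated molecules. In the calculation, from the 2-chlorophenyl member to the acetoxymethyl member the barrier in electronic energy above the separated molecules at ωB97M-V/def2-TZVP//B3LYP-D3(BJ)/def2-SVP in the gas phase goes up by 1.7 kcal/mol, from 17.4 kcal/mol to 19.1 kcal/mol. The geometry calculation has barriers of its own, and there the barrier in electronic energy above the separated molecules at B3LYP-D3(BJ)/def2-SVP in the gas phase for the 2-chlorophenyl member, 12.7 kcal/mol, is higher than that for the acetoxymethyl member, 11.3 kcal/mol.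

Now look at each transition state; the calculation finds an endo one for each member. One more convention: charges are IAO charges and bond orders are Wiberg bond orders in the IAO basis, at B3LYP-D3(BJ)/def2-SVP. The changed group sits on C4, and C8-C4 is the new bond at that atom. How does that bond compare across the pair? The two members are about the same in the C8-C4 distance, the charge on C8, the charge on C4 and the charge on O5, all at the transition state.

Turn to the other new bond. C1-O5 closes the ring at the methylthio end of the diene. Where does it stand? C1-O5 at the transition state of the 2-chlorophenyl member, 2.16 Å, is shorter than that bond at the transition state of the acetoxymethyl member, 2.28 Å. Which of the two new bonds has come further in each member? At the transition state of the acetoxymethyl member, C1-O5 is less advanced than C8-C4, and at the transition state of the 2-chlorophenyl member, C1-O5 is less advanced than C8-C4.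

What charge does C1 hold at this point? The acetoxymethyl member has a charge of -0.15 e on C1 at the transition state of the acetoxymethyl member, and the 2-chlorophenyl member has a charge of -0.13 e on C1 at the transition state of the 2-chlorophenyl member.

How far along the path does each saddle point lie? The transition state of the acetoxymethyl member is early, and the transition state of the 2-chlorophenyl member is central.

And where does the step end? The reaction energy in electronic energy between the separate, relaxed molecules of the two sides at ωB97M-V/def2-TZVP//B3LYP-D3(BJ)/def2-SVP in the gas phase for the 2-chlorophenyl member, -26.9 kcal/mol, and that for the acetoxymethyl member, -27.7 kcal/mol, are about the same.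

Now set the barrier beside the distance: which C1-O5 distance goes with the lower barrier?

In this pair the lower barrier in electronic energy above the separated molecules at ωB97M-V/def2-TZVP//B3LYP-D3(BJ)/def2-SVP in the gas phase goes with the shorter C1-O5 distance at the transition state.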